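I start with the reaction as drawn: `C(N(C[C:4]#[CH:9])c1ccc(cc1)C(=O)O)c1cc2c(O)nc(nc2cc1)N.[N+:8](=[N-:2])=[N:5]c1ccc(cc1)OC>>c1(nc(N)nc2ccc(cc21)CN(c1ccc(C(O)=O)cc1)C[c:4]1[n:2][n:8][n:5]([cH:9]1)-c1ccc(cc1)OC)O`. Two bonds have to form, C9-N5 and C4-N2. I find no bond that has to break. This is a cycloaddition of an azide to a terminal alkyne that gives the 1,4-triazole.

Now the atoms. C9 is the terminal alkyne carbon and carries the hydrogen. C4 is its neighbour and carries a methylene group joined to an amine nitrogen. That nitrogen also bears a benzoic acid ring and a second methylene group, which runs to the fused ring system. N5 is the azide nitrogen bonded to the anisyl ring, with the methoxy group para to it. N8 is the central azide nitrogen and N2 the terminal one. The product carries a five-membered ring. The source of the geometries and energies is OrbMol v2, which is a neural network potential. The potential imitates ωB97M-V with def2-TZVPD. Geometries and energies both include a correction from a small network taught on like steps at the potential's target DFT level.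

I turn to the saddle point. How long are the two new contacts there? The optimised structure has C9-N5 measuring 2.16 Å and C4-N2 at 2.14 Å at the transition state. I set beside them C9-N5 measuring 1.35 Å in the path's last minimum and C4-N2 measuring 1.36 Å at the product end of the path.

How much bond is there at the transition state? One word on terms: the charges and the Wiberg bond orders were computed with GFN2-xTB. I read a C9-N5 bond order of 0.24 in the transition state and a C4-N2 bond order of 0.26.

And the bonds inside each partner? The alkyne link shows a C9-C4 bond order of 2.59. The azide shows an N5-N8 bond order of 1.44 and an N8-N2 bond order of 2.08.

Which partner gives charge, and which receives it? The substrate has given up electron density at the saddle point. Correspondingly, the anisyl azide has taken up electron density at the saddle point.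

Next question: how high does the barrier lie? Here the zero is the separated molecules, with gas-phase electronic energy. The computation returns a 13.2 kcal/mol barrier. The barrier rests on one initial conformer.

One question remains: what is the balance of the whole step? I write down a -80.1 kcal/mol reaction energy, between the separated, relaxed molecules of both sides.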